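The question is how high the barrier of the step `[nH]1ccnc1/[CH:6]=[CH:3]/C(c1ccccc1)=O.C1[CH:5]=[CH:8][CH:4]=[CH:1]1>>c1(ccccc1)C([C@H:3]1[C@H:5]2[CH:8]=[CH:4][C@@H:1]([C@@H:6]1c1[nH]ccn1)C2)=O` stands and how long the two new bonds, C6-C1 and C3-C5, are at the saddle point.

The forecaster reasoned that the benzoyl carbonyl would be the main electron-withdrawing group and would polarise the alkene. It reasoned that C6 should be the more electrophilic end of that alkene. C6-C1 should therefore be the more advanced bond at the saddle point, and C3-C5 should be the longer one. The forecaster argued that the imidazolyl ring on C6 would work against this polarisation. It thought the ring would donate into the enone and would dampen the electrophilicity of C6. The alkene would also carry conjugating groups at both ends, so the difference between the two bonds should be moderate.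

The forecaster judged cyclopentadiene to be reactive and pre-organised. It reasoned that the alkene would be only moderately activated and would have no catalyst to help it. It expected that alkene to lose conjugation on both sides as it pyramidalised. The forecaster assumed that the two partners would bind each other through dispersion and through stacking of the diene over the rings. Contact with the ring nitrogen-hydrogen group might add to that binding. It reasoned that part of this binding would have to be given up at the saddle point, and that this would add to the barrier.

This is a Diels-Alder reaction.

The source of both energies and geometries is the neural network potential OrbMol v2. The potential approximates ωB97M-V with def2-TZVPD. Geometries and energies both include a correction from a small network taught on similar steps at the potential's target DFT level.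

The scale is gas-phase electronic energy, from the two partners' complex.

The height of the step comes out as a barrier of 17.5 kcal/mol. The blind guess of 18.0 kcal/mol for the barrier proved 0.5 kcal/mol too high. The calculation also gives a -21.6 kcal/mol reaction energy, between the path's two minima. A single conformer and arrangement of the partners was followed, and a lower one may exist.

Now the bonds. Wiberg bond orders and charges come from GFN2-xTB. Between the drawn reactants and the drawn product, C3-C6, C1-C4 and C8-C5 each drop to a single bond, and C4-C8 becomes a double bond. For the alkene carbons the calculation shows C3-C6 with a bond order of 1.40 in the transition state. The diene carbons carry C1-C4 with a bond order of 1.43, C4-C8 with a bond order of 1.41 and C8-C5 with a bond order of 1.47. The two forming bonds come out as C6-C1 with a bond order of 0.36 and C3-C5 with a bond order of 0.28.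

The distances come next, with C6-C1 measuring 2.13 Å at the transition state. The forecast of 2.15 Å for C6-C1 came out 0.02 Å too long. The other distance is C3-C5 at 2.28 Å at the saddle point. The forecast of 2.40 Å for C3-C5 came out 0.12 Å too long. The carbonyl group on the alkene lies under the diene (endo), and the other approach is not told here.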